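`C[C@H:9]1[O:3][CH:4]=[C:5]1Br`

C9 carries a methyl group, C5 a bromine and C4 a hydrogen in `C[C@H:9]1[O:3][CH:4]=[C:5]1Br>>C/[CH:9]=[C:5](\Br)[CH:4]=[O:3]`. The step drawn here, read from left to right, is a four-electron ring opening of a 2H-oxete.

What is each molecule? The reactant `C[C@H:9]1[O:3][CH:4]=[C:5]1Br` is a four-membered ring of O3, C4, C5 and C9 with one double bond, between C4 and C5. The product `C/[CH:9]=[C:5](\Br)[CH:4]=[O:3]` is an open-chain aldehyde: C4 is its carbonyl carbon, attached to the alkene carbon C5.

Which bonds change? O3-C9 breaks. O3-C4 rises to a double bond, C5-C9 rises to a double bond, and C4-C5 drops to a single bond.

What becomes of the drawn stereocentre? C9 is that stereocentre in the reactant; in the product it is an alkene carbon, and the methyl group and the bromine stand cis across C5-C9.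

A barrier is counted from the reactant at its lowest located minimum; barriers are told in electronic energy, at B3LYP-D3(BJ)/def2-SVP; no structure was relaxed in a solvent model: each such model acts on the gas-phase geometries as they are. This step has a barrier of 22.9 kcal/mol in the gas phase and one of 21.2 kcal/mol in a conductor-like polarizable continuum model of acetonitrile, and the shift is -1.7 kcal/mol. In the class as counted, 318 steps, eight of ten shifts lie from -2.4 kcal/mol to -0.8 kcal/mol, around a median of -1.7 kcal/mol; this step, itself counted, lies within that span. For a further step that belongs to this class, to get the barrier in the conductor-like model of acetonitrile, take 1.7 kcal/mol off the one in the gas phase, the margin being 0.9 kcal/mol, the farthest that the span runs from its median; such a margin leaves the continuum model's own error aside; more than half of the median shift is margin here (0.9 kcal/mol of 1.7 kcal/mol): the direction carries to a further step, the size much less so. Put to this step, the rule gives 22.9 kcal/mol less 1.7 kcal/mol, or 21.2 kcal/mol: to the tenth the barrier computed in the conductor-like model of acetonitrile; had nothing been taken off, 1.7 kcal/mol would lie between the two.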